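What did the forecaster have to go on? The drawn structures, the list of bonds that change, the level of theory and the medium. What it lacked was any number from the calculation: no energy, no distance, no bond order. The reaction as drawn is `[CH:7]#[N+:4][NH-:5].COB(OC)/[CH:6]=[CH:8]/C>>COB(OC)[C@@H:6]1[CH:7]=[N:4][NH:5][C@H:8]1C`, and partner A is `[CH:7]#[N+:4][NH-:5]`, which bears N4, N5 and C7, and partner B is `C/[CH:8]=[CH:6]/B(OC)OC`, which bears C6 and C8. Two bonds form, C7-C6 and N5-C8, and the product `COB(OC)[C@@H:6]1[CH:7]=[N:4][NH:5][C@H:8]1C` is a ring of five atoms in which the boronic ester group stands on C6 and the methyl group on C8.

How did the reasoning run from there? The forecaster pictured a ring closure in which both new bonds are made in a single step. The forecaster judged partner A to be a ready giver of electrons through its carbon end, and it thought that the boron atom of partner B would make the alkene a mild taker of them. The forecaster argued that the two methoxy groups on boron would weaken this effect and that the methyl group would push weakly against it. The barrier should therefore come out low when counted from the complex. The forecaster reasoned that the carbon end of partner A would engage first, so C7-C6 was expected to be the shorter of the two contacts at the saddle point. The forecaster assumed a low barrier and a strong release of energy on ring closure, so it expected an early transition state with both forming bonds still long.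

What has to be known first is the geometry of the saddle point, whose reacting atoms form a ring of five atoms. The optimised structure shows C7-C6 measuring 2.40 Å at the transition state. On this carbon-carbon contact, the forecast of 2.20 Å for C7-C6 is 0.20 Å shorter than the calculated value. The other contact is the one from nitrogen to carbon, and here the saddle point has N5-C8 measuring 2.29 Å. The forecast of 2.40 Å for N5-C8 is 0.11 Å longer than the calculated value and counts as a hit. The forecast that C7-C6 would be the shorter of the two contacts, however, does not hold. For scale, the finished ring has C7-C6 measuring 1.52 Å at the product end of the path and N5-C8 measuring 1.48 Å.

A distance alone does not tell how much bonding is in place. What is the yardstick? In this text the charges are IAO charges and the bond orders are of Wiberg's kind, in the IAO basis, at B3LYP-D3(BJ)/def2-SVP. By that yardstick C7-C6 has made 22% of its change in bond order at the transition state, and N5-C8 has made 27% of its change in bond order. Is one of them in front? N5-C8 and C7-C6 are about equally far along at the transition state, and along the path N5-C8 and C7-C6 change together. The course of the path is the next thing to ask about, and the path runs in one stage. Then the average: on average the two forming bonds stand at 24% of their change in bond order at the transition state. Where along the path does the saddle point lie? The blind forecast that the transition state would be early holds: the transition state is early.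

How much charge passes between the partners? The calculation finds that partner A has given up 0.06 e of charge at the transition state. Which orbital pairing stands closer? On that point, the gap from the HOMO of partner A to the LUMO of partner B at B3LYP-D3(BJ)/def2-SVP, 6.0 eV, and the gap from the HOMO of partner B to the LUMO of partner A at B3LYP-D3(BJ)/def2-SVP, 6.2 eV, are about the same.

Now the energies, and with them the convention: what follows is electronic energy at ωB97M-V/def2-TZVP on geometries from B3LYP-D3(BJ)/def2-SVP in the gas phase wherever nothing else is named, with each barrier counted from the complex of the two partners. What does it cost to bend each partner into shape? In the analysis of the saddle point, the electronic distortion energy of partner A at B3LYP-D3(BJ)/def2-SVP in the gas phase, 12.2 kcal/mol, is larger than that of partner B, 3.4 kcal/mol. Against this cost stands an electronic interaction energy of -14.0 kcal/mol between the two distorted partners at the transition state at B3LYP-D3(BJ)/def2-SVP in the gas phase. Where does the path end? It ends at a reaction energy in electronic energy between the minima at the two ends of the path at ωB97M-V/def2-TZVP//B3LYP-D3(BJ)/def2-SVP in the gas phase that comes to -59.2 kcal/mol. How firmly does the height of the barrier depend on the functional and the basis? Here with the saddle point and the minima on both sides kept as optimised at B3LYP-D3(BJ)/def2-SVP, the barrier in electronic energy above the complex of the two partners in the gas phase comes to 10.6 kcal/mol at B3LYP-D3(BJ)/def2-SVP, 11.1 kcal/mol at B3LYP-D3(BJ)/def2-TZVP, 9.2 kcal/mol at PBE0-D3(BJ)/def2-SVP, 13.7 kcal/mol at ωB97X-D/def2-TZVP and 11.7 kcal/mol at ωB97M-V/def2-TZVP. As to the height, the blind forecast of 11.0 kcal/mol for the barrier in electronic energy above the complex of the two partners at ωB97M-V/def2-TZVP//B3LYP-D3(BJ)/def2-SVP in the gas phase lies 0.7 kcal/mol under the calculated value and counts as a hit.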